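`O=[C:1]=[CH:3]Br.FC(F)C[CH:7]=[O:6]`

C3-C7 and C1-O6 are the two bonds you have to make in `O=[C:1]=[CH:3]Br.FC(F)C[CH:7]=[O:6]>>O=[C:1]1[C@H:3](Br)[C@H:7](CC(F)F)[O:6]1`. The step drawn here, read from left to right, is a [2+2] cycloaddition of a ketene with a carbonyl compound to a beta-lactone. What do you have on the left? One molecule is bromoketene: C1 carries a terminal oxygen and is double-bonded to C3, and C3 bears one bromine and one hydrogen. The other molecule is an aldehyde: C7 is double-bonded to O6 and bears one hydrogen and a methylene group, and the next carbon along that chain carries two fluorines and one hydrogen. What do you have on the right? One molecule, the beta-lactone, with a four-membered ring made of C1, C3, C7 and O6. Where do the new bonds go? C3-C7 joins the bromine-bearing carbon of the ketene to the aldehyde carbon, and C1-O6 joins the central ketene carbon to the aldehyde oxygen. And what is gone on the product side? C3-C1 drops to a single bond, and C7-O6 drops to a single bond. Now look at the ring carbons C3 and C7: you will see that each is drawn as a stereocentre with a defined configuration. The energies are electronic, in the gas phase; reaction energies are differences between the separate, relaxed molecules of the two sides; the two levels differ in how the energy is computed, not in the structures: the geometries are those of B3LYP-D3(BJ)/def2-SVP. The reaction energy of this step is -31.8 kcal/mol at B3LYP/def2-SVP, -37.1 kcal/mol at B3LYP-D3(BJ)/def2-SVP; that is a shift of -5.3 kcal/mol. Among the 383 steps counted for this class, the same change of level shifts the reaction energy by -5.6 kcal/mol in the median, by -7.2 kcal/mol to -4.3 kcal/mol in eight of ten; among those counted, this step lies inside that span. For a further step in this class, take 5.6 kcal/mol off the value at B3LYP/def2-SVP, and the result estimates that step's reaction energy at B3LYP-D3(BJ)/def2-SVP, usually to within 1.6 kcal/mol, that span's farthest reach from its median; it is the shift's spread that the margin measures: how near either level comes to the true value is another matter. For this step the rule yields -31.8 kcal/mol less 5.6 kcal/mol, that is -37.4 kcal/mol; at B3LYP-D3(BJ)/def2-SVP the calculation gives -37.1 kcal/mol, a gap of 0.3 kcal/mol, inside the margin.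

How often such an estimate holds was counted on some computed cases of the class; for further cases it may hold less often.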